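Read as drawn, the diene `C[C:4](=[CH2:7])[C:3](F)=[CH2:2]` has two methylene ends, C2 and C7. Its inner carbons bear the substituents: a fluorine on C3 and a methyl group on C4. The partner `FC(F)(F)[CH:8]=[O:9]` is an aldehyde whose carbonyl carbon C8 carries a trifluoromethyl group and is double-bonded to O9. In the product `C[C:4]1=[C:3](F)[CH2:2][C@H:8](C(F)(F)F)[O:9][CH2:7]1` a six-membered ring holding one oxygen has closed. C2-C8 forms and C7-O9 forms, C3-C4 rises to a double bond, and C2-C3, C4-C7 and C8-O9 each drop to a single bond. The arrangement treated is the endo one.

The forecaster reasoned that the trifluoromethyl group depletes C8 of electron density and that the diene would donate into the carbonyl group. It reasoned that the endo arrangement should bring no orbital benefit. With no catalyst present, it expected a barrier somewhat above that of a typical activated case. For the reaction energy, the forecaster argued that the strong carbon-oxygen double bond should make the ring closure release less than an all-carbon analogue would. It thought that the trifluoromethyl group destabilizes the aldehyde, so that a clearly negative value of middling size should result.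

A convention is needed at this point: barriers are counted from the separated molecules; unless something else is named they are given in electronic energy, in the gas phase, at ωB97M-V/def2-TZVP//B3LYP-D3(BJ)/def2-SVP. For the climb to the saddle point the calculation gives a barrier of 15.7 kcal/mol in electronic energy above the separated molecules at ωB97M-V/def2-TZVP//B3LYP-D3(BJ)/def2-SVP in the gas phase. The blind forecast of 22.0 kcal/mol for the barrier in electronic energy above the separated molecules at ωB97M-V/def2-TZVP//B3LYP-D3(BJ)/def2-SVP in the gas phase was 6.3 kcal/mol too high. Across the whole step the two sides are separated by a -36.0 kcal/mol reaction energy in electronic energy between the separate, relaxed molecules of the two sides at ωB97M-V/def2-TZVP//B3LYP-D3(BJ)/def2-SVP in the gas phase. On that quantity, the blind forecast of -20.0 kcal/mol for the reaction energy in electronic energy between the separate, relaxed molecules of the two sides at ωB97M-V/def2-TZVP//B3LYP-D3(BJ)/def2-SVP in the gas phase was 16.0 kcal/mol too high.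

The same saddle point can also be referred to another zero. The two partners form a complex, and from there the computed result is a barrier of 17.0 kcal/mol in electronic energy above the complex of the two partners at ωB97M-V/def2-TZVP//B3LYP-D3(BJ)/def2-SVP in the gas phase. At the level of the geometry itself, counted from the complex of the two partners the barrier in electronic energy at B3LYP-D3(BJ)/def2-SVP in the gas phase is 4.0 kcal/mol higher than counted from the separated molecules. One caution: in a basis of this size each partner borrows the other's basis functions once the two are close, which lowers the complex and the transition state by a few kcal/mol against the separated molecules (basis-set superposition).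

The level of theory is the next variable, and keeping the structures of the saddle point and of the minima on both sides as B3LYP-D3(BJ)/def2-SVP gave them, the barrier in electronic energy above the separated molecules in the gas phase is 9.2 kcal/mol at B3LYP-D3(BJ)/def2-SVP, 14.4 kcal/mol at B3LYP-D3(BJ)/def2-TZVP, 14.2 kcal/mol at M06-2X/6-311+G(d,p), 17.0 kcal/mol at ωB97X-D/def2-TZVP and 15.7 kcal/mol at ωB97M-V/def2-TZVP. Expressed as a shift, set against B3LYP-D3(BJ)/def2-SVP, ωB97X-D/def2-TZVP//B3LYP-D3(BJ)/def2-SVP raises the barrier, counted from the separated molecules, by 7.9 kcal/mol, both in electronic energy in the gas phase. The continuum models come last. For acetonitrile, going from the gas phase to the SMD (solvation model based on density) continuum model of acetonitrile at B3LYP-D3(BJ)/def2-SVP, in electronic energy, lowers the barrier, counted from the separated molecules, by 1.2 kcal/mol. For toluene, going from the gas phase to the SMD (solvation model based on density) continuum model of toluene at B3LYP-D3(BJ)/def2-SVP, in electronic energy, moves the barrier, counted from the separated molecules, by 0.7 kcal/mol, which counts as about the same.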